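What has to change among the labelled atoms in `C[Si:4](C)(C)[N:6](c1ccc(C#N)cc1)[CH:7]=[O:1]>>C[Si:4](C)(C)[O:1]/[CH:7]=[N:6]/c1ccc(C#N)cc1` as it runs from left to right?

Si4-O1 has to form and Si4-N6 has to break, and these are the two bonds that are made and lost outright. As drawn, from left to right, this step is a 1,3-shift of a silyl group from nitrogen to oxygen.

Take the reactant on its own, `C[Si:4](C)(C)[N:6]([CH:7]=[O:1])c1ccc(C#N)cc1`. It is a formamide with no hydrogen on nitrogen. N6 carries three partners: the silicon Si4, the formyl carbon C7 and a benzene ring. That ring bears a cyano group para to N6, and the cyano group is drawn unchanged on both sides of the arrow. Si4 carries three methyl groups, and those three stay on it, so the silicon has four single bonds in the reactant and four in the product. C7 carries one hydrogen and a double bond to O1, and O1 has no other partner. Reading along the connections, the reacting atoms form a chain: Si4 is joined to N6, N6 to C7, and C7 to O1. The silicon therefore leaves one end of a three-atom unit, N6, C7 and O1, and arrives at the other end. Nothing joins the molecule and nothing leaves it: one neutral molecule goes in, and an isomer of it comes out.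

In the product, `C[Si:4](C)(C)[O:1]/[CH:7]=[N:6]/c1ccc(C#N)cc1`, C7-O1 drops to a single bond and N6-C7 rises to a double bond. O1 now bears the trimethylsilyl group, N6 bears the aryl ring and C7 alone, and C7 keeps its hydrogen.

Barriers from the reactant at its lowest located minimum, in electronic energy, in the gas phase, on geometries optimised at B3LYP-D3(BJ)/def2-SVP. Between B3LYP-D3(BJ)/def2-SVP and ωB97M-V/def2-TZVP this step's barrier moves by -1.4 kcal/mol: from 19.6 kcal/mol to 18.2 kcal/mol. In its class, 92 steps computed alike, the same change comes to -2.1 kcal/mol in the median and to between -3.6 kcal/mol and -1.5 kcal/mol in eight of ten: this step lies over the upper end of that span. For a next step of this class computed alike: add the class's median to the barrier at B3LYP-D3(BJ)/def2-SVP and allow for 1.5 kcal/mol: in eight of ten or more of these steps the sum lay that near the barrier at ωB97M-V/def2-TZVP. This step's own sum, 17.5 kcal/mol, misses its barrier at ωB97M-V/def2-TZVP by 0.7 kcal/mol: within the allowance; the allowance is the longer of the span's two sides, so a step beyond the span's nearer end can still lie within the allowance; without the median added the miss is 1.4 kcal/mol; this step is one of the 92 steps counted.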